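`[H]/N=[CH:6]\C.N/[CH:7]=[N:3]\O`

Bonds to make: C6-C7 and H6-N3; bond to break: C6-H6; and C7-N3 drops to a single bond, all in `[H]/N=[CH:6]\C.N/[CH:7]=[N:3]\O>>[H]/N=[C:6](\C)[C@H:7](N)[NH:3]O`. In this step, as in every member of its class, a carbon-carbon bond forms, a hydrogen-nitrogen bond forms, a carbon-hydrogen bond breaks and a carbon-nitrogen double bond becomes a single bond; the members are steps that start from two molecules, all from a public data set and recomputed here. The sorting looks at the changing bonds and at which of them share an atom, at nothing beyond in the molecules; the members hold up to 10 non-hydrogen atoms. One molecule, `[H]/N=[CH:6]\C`, is a small imine: C6 carries a methyl group and H6, and it is double-bonded to a nitrogen that bears one hydrogen. That hydrogen on the imine nitrogen is a different atom from H6, which is the hydrogen on C6. The other molecule, `N/[CH:7]=[N:3]\O`, has its double bond between C7 and N3, the two atoms that take up the new partners. C7 carries an amino group and one hydrogen, and N3 bears a hydroxyl group. Neither molecule has a formal charge. H6 passes from C6 to N3, and C6 attaches to C7 in the same step. At the saddle point C6, C7, N3 and H6 form a ring of four atoms. The product, `[H]/N=[C:6](\C)[C@H:7](N)[NH:3]O`, is an open chain: C6 now bears C7 in place of H6, C7 is a new stereocentre, and N3 is an amine-type nitrogen bearing the former H6, C7 and the hydroxyl group. Geometries from B3LYP-D3(BJ)/def2-SVP; on them electronic energies in the gas phase, barriers from the separated molecules. This step's barrier reads 66.8 kcal/mol at M06-2X/def2-TZVP and 65.3 kcal/mol at ωB97M-V/def2-TZVP, a move by -1.5 kcal/mol. The class's own record, 76 steps computed alike: a median move of -0.9 kcal/mol, eight of ten from -1.6 kcal/mol to +0.5 kcal/mol: this step lies inside that span. The class's median move, -0.9 kcal/mol, is smaller than the allowance, so it is the allowance that counts; the barrier at ωB97M-V/def2-TZVP of a next step computed alike is estimated by its barrier at M06-2X/def2-TZVP with the class's median added, give or take 1.4 kcal/mol: the sum lay that near in eight of ten or more of the steps counted. With nothing added this step's barriers at M06-2X/def2-TZVP and at ωB97M-V/def2-TZVP lie 1.5 kcal/mol apart; the sum with the median, 65.9 kcal/mol, is 0.6 kcal/mol off, within the allowance. The 76 steps counted include this step.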